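`C[C:2](=[O:10])[CH:4]=[C:9]=[O:8].C1CC1[C:3]#[CH:6]>>C[c:2]1[o:10][c:3](C2CC2)[cH:6][c:9](=[O:8])[cH:4]1`

`C[C:2](=[O:10])[CH:4]=[C:9]=[O:8].FC(F)(F)[C:3]#[CH:6]>>C[c:2]1[o:10][c:3](C(F)(F)F)[cH:6][c:9](=[O:8])[cH:4]1`

The two reactions drawn here belong to one class: read from left to right, each is a [4+2] cycloaddition of an alpha-oxoketene with an alkyne to a 4H-pyran-4-one.

Both the cyclopropyl member and the trifluoromethyl member start from the same alpha-oxoketene: a methyl ketone whose carbonyl carbon C2, double-bonded to O10, is joined through C4 to the ketene carbon C9, which carries O8. Each alkyne is a terminal one, with C3 as the inner carbon of the triple bond and C6 as the end carbon bearing hydrogen. Two bonds form in each reaction, and they are the same two: O10-C3 ties the ketone oxygen to the inner alkyne carbon, and C9-C6 ties the ketene carbon to the alkyne end. No bond is drawn as breaking. In the drawn product O10-C2 drops to a single bond, C2-C4 rises to a double bond, C4-C9 drops to a single bond, and C3-C6, a triple bond in the alkyne, is a double bond in the ring. The one group that changes stands on C3, directly on an atom of the new bond O10-C3: a cyclopropyl ring in the cyclopropyl member, a trifluoromethyl group in the trifluoromethyl member. Each product is a pyranone, its ring running O10, C2, C4, C9, C6, C3 and back to O10, with O8 on C9, the methyl group on C2 and the varied group on C3.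

Both members' barriers are counted from the separated molecules; the numbers compared are electronic energies at B3LYP-D3(BJ)/def2-SVP; no structure is optimised anew in the solvent model: the geometries are the gas-phase ones; gaps of 1.0 kcal/mol or less are left uncalled. The cyclopropyl member's barrier stands at 10.2 kcal/mol and the trifluoromethyl member's at 14.7 kcal/mol in the gas phase: the two lie 4.5 kcal/mol apart, and the cyclopropyl member has the lower barrier. The barriers in a conductor-like polarizable continuum model of toluene are 10.8 kcal/mol for the cyclopropyl member and 16.2 kcal/mol for the trifluoromethyl member; the gap is 5.4 kcal/mol, and the lower barrier is the cyclopropyl member's. With the change of medium the cyclopropyl member's barrier moves by +0.6 kcal/mol and the trifluoromethyl member's by +1.5 kcal/mol; taken as the trifluoromethyl member's barrier less the cyclopropyl member's, the gap is +4.5 kcal/mol in the gas phase and +5.4 kcal/mol in the conductor-like model of toluene, a move of 0.9 kcal/mol. Taking the counted pairs of the class together, 299 pairs of 216 reactions, by size, the median move is 1.4 kcal/mol for a barrier and 0.2 kcal/mol for a gap, and eight gaps of ten move by 0.4 kcal/mol or less; counted over the 196 pairs whose gap is called in the gas phase: the same order in the conductor-like model of toluene in 181, the other order in none, too close to call in 15; the count takes in this pair too. Should a further pair of this class come up, take the gap in the gas phase as the estimate of the gap in the conductor-like model of toluene, usually to within 0.4 kcal/mol; against a gap's 0.2 kcal/mol, a barrier's own median move is 1.4 kcal/mol: twice as much or more; these numbers leave aside how near the continuum model comes to the truth. For this pair the gap's move is 0.9 kcal/mol: beyond the 0.4 kcal/mol that covers eight cases of ten; the cyclopropyl member has the lower barrier in the gas phase and in the conductor-like model of toluene alike: the order holds.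

How often such an estimate holds was counted on some computed cases of the class; for further cases it may hold less often.

B3LYP-D3(BJ)/def2-SVP puts the gas-phase barriers too low: on the same geometries ωB97M-V/def2-TZVP gives 17.8 kcal/mol for the cyclopropyl member and 22.7 kcal/mol for the trifluoromethyl member.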